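`CSc1ccc([N:2]=[N+:8]=[N-:7])cc1.O=C[CH:6]=[CH2:4]`

I need two new bonds, N2-C4 and N7-C6, and I write the step down to see them: `CSc1ccc([N:2]=[N+:8]=[N-:7])cc1.O=C[CH:6]=[CH2:4]>>CSc1ccc([N:2]2[N:8]=[N:7][C@H:6](C=O)[CH2:4]2)cc1`. N2-N8 drops to a single bond. C4-C6 drops to a single bond.

I take the azide now, `CSc1ccc([N:2]=[N+:8]=[N-:7])cc1`. N2 carries the benzene ring. N8 is the middle nitrogen, with the formal plus charge. N7 is the end nitrogen, with the formal minus charge. Across the ring from N2 stands a sulfur, and that sulfur carries a methyl group. These atoms stay as they are in the drawing. The alkene is `[CH2:4]=[CH:6]C=O`. C4 is its methylene end. C6 carries the aldehyde group.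

Now I link the two. N2 goes to C4. N7 goes to C6. So the three nitrogens and the two carbons close a ring. The drawn product is `CSc1ccc([N:2]2[CH2:4][C@@H:6](C=O)[N:7]=[N:8]2)cc1`, with a five-membered ring that holds three nitrogens and two carbons. The formal charges on N8 and N7 are gone, and C6 is a stereocentre.

As drawn, from left to right, this step is a 1,3-dipolar cycloaddition of an azide to an alkene.

That settles the bookkeeping. The energies and the place of the saddle point are still open, and I need the terms for them. Barriers are counted from the complex of the two partners; unless something else is named they are given in electronic energy, in the gas phase, at B3LYP-D3(BJ)/def2-SVP. The bond orders are of Wiberg's kind, in the IAO basis and the charges are IAO charges.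

I walk the path from the side of the azide and the alkene. I watch N2 against C4, and N7 against C6. 24% into the stretch of the path in which the bonds change, the electronic energy at B3LYP-D3(BJ)/def2-SVP in the gas phase stands at 12.6 kcal/mol above the complex of the two partners; N2-C4 is 2.27 Å long (bond order 0.17), N7-C6 is 2.50 Å long (0.11).

Where does the transition state lie? The transition state comes at 45% of the stretch of the path in which the bonds change.

How high is the barrier? The calculation finds a barrier in electronic energy above the complex of the two partners at B3LYP-D3(BJ)/def2-SVP in the gas phase that comes to 16.3 kcal/mol. Beside it stands a barrier in electronic energy above the complex of the two partners at ωB97M-V/def2-TZVP//B3LYP-D3(BJ)/def2-SVP in the gas phase that comes to 19.7 kcal/mol.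

How far have the bond changes come at the transition state? Judged by how far the bond changes have come at the transition state, 36% on average (under 40% early, over 60% late), the transition state is early; the per cent of the stretch says where it lies on the way, which is another measure.

I note the shape there too. The reacting atoms form a ring of five atoms. The shape is s-cis: the non-reacting carbonyl group on C6 has its oxygen on the same side of its bond to C6 as the double bond C4-C6. The path has a single stage.

I stay with N2-C4 and N7-C6 and go on along the path. 97% into the stretch of the path in which the bonds change, the electronic energy at B3LYP-D3(BJ)/def2-SVP in the gas phase stands at 11.7 kcal/mol below the complex of the two partners; N2-C4 is 1.51 Å long (bond order 0.93), N7-C6 is 1.63 Å long (0.88).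

At 97% of that stretch the path is not yet at its end: the energy there lies 7.6 kcal/mol above the minimum at the product end of the path. The step has a reaction energy of -19.3 kcal/mol in electronic energy between the minima at the two ends of the path at B3LYP-D3(BJ)/def2-SVP in the gas phase.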